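Which bonds does the step `COC(=O)c1cc[c:6]([O:4]/[C:9](C)=[N:5]/C)cc1>>COC(=O)c1cc[c:6]([N:5](C)[C:9](C)=[O:4])cc1` make and break, and what sits at the reacting atoms? The step drawn here, read from left to right, is a Chapman rearrangement. C6-N5 has to be made and C6-O4 has to be broken, so one bond forms and one is lost. Alongside them, O4-C9 rises to a double bond and C9-N5 drops to a single bond, as the two drawn structures show.

The reactant is built on one benzene ring of six carbons, with two substituents on opposite ring positions. One substituent is a methyl ester group, whose carbonyl carbon is joined directly to the ring; its atoms keep all their bonds in this step. The other substituent carries the reacting atoms. C6 is the ring carbon that bears it, and in the reactant C6 is joined to O4, which bridges the ring and C9. C9 carries a methyl group, a single bond to O4 and a double bond to N5. N5 carries a methyl group of its own and, in the reactant, has no bond to the ring. Along the chain, C6 and N5 are separated by two atoms, O4 and C9, so the ring carbon changes partners from oxygen to nitrogen in this step. Both structures are neutral, and no atom in either carries a formal charge. New in the product is an amide: N5 bears the ring through C6, its methyl group and C9, while O4 stands as a carbonyl oxygen on C9, with the ring gone from it.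

On geometries from B3LYP-D3(BJ)/def2-SVP throughout: electronic energies in the gas phase, with barriers from the reactant at its lowest located minimum. The barrier of this step: 40.0 kcal/mol at M06-2X/def2-TZVP; 37.3 kcal/mol at ωB97M-V/def2-TZVP; the move, -2.7 kcal/mol. Among the 117 steps of its class computed alike the median move is -3.1 kcal/mol; between -3.9 kcal/mol and -2.7 kcal/mol lie eight of ten: this step lies at the upper edge of that span. For a next step of this class computed alike: add the class's median to the barrier at M06-2X/def2-TZVP and allow for 0.8 kcal/mol: in eight of ten or more of these steps the sum lay that near the barrier at ωB97M-V/def2-TZVP. This step's own sum, 36.9 kcal/mol, misses its barrier at ωB97M-V/def2-TZVP by 0.4 kcal/mol: within the allowance; with nothing added the two barriers lie 2.7 kcal/mol apart; this step is itself among the 117 steps counted.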